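`C[Si:9]Cl.C[SiH:5](C)c1cccc(Cl)c1`

Start with the two silicon atoms in the drawing. Si9 carries one methyl group and one chlorine atom, and these are its only two groups. Si5 carries two methyl groups, a phenyl ring with a chlorine atom in the meta position, and H5. The reaction as drawn is `C[Si:9]Cl.C[SiH:5](C)c1cccc(Cl)c1>>C[Si@H:9](Cl)[Si:5](C)(C)c1cccc(Cl)c1`. The step drawn here, read from left to right, is an insertion of a silylene into the Si-H bond of a hydrosilane. The silylene in this step bears a chlorine atom on its silicon. To keep the two molecules apart by name, partner A is `C[Si:9]Cl`, which bears Si9, and partner B is `C[SiH:5](C)c1cccc(Cl)c1`, which bears H5 and Si5.

Now compare the two sides of the arrow. Two bonds form and one breaks: Si9-Si5 and Si9-H5 are new bonds, and Si5-H5 is lost. H5 moves from Si5 to Si9, while Si5 keeps its three carbon groups. In the product, Si9 has four different groups: its methyl group, its chlorine atom, the former H5 and the whole silyl unit built on Si5.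

That leaves several open questions for a chemist reading the result. What do these three bonds look like at the top of the climb? Does H5 sit nearer Si9 or Si5 there? How far has each bond changed, and does charge pass from one partner to the other?

In the optimised transition state, the calculation has lengths of 2.42 Å for Si9-Si5 and 1.67 Å for Si9-H5 and 1.76 Å for Si5-H5 at the transition state. Of the two bonds to H5, Si9-H5 at the transition state, 1.67 Å, is shorter than Si5-H5, 1.76 Å. For scale, the path starts with Si5-H5 measuring 1.52 Å at the reactant end of the path and finishes with Si9-H5 measuring 1.49 Å at the product end of the path and Si9-Si5 measuring 2.34 Å.

Now to the extent of bonding: by bond order is meant the Wiberg bond order in the IAO basis, by charge the IAO charge, at B3LYP-D3(BJ)/def2-SVP. How far has the hydrogen transfer come? Si9-H5 stands at 56% of its change in bond order at the transition state, and Si5-H5 stands at 55% of its change in bond order. Si9-H5 and Si5-H5 are about equally far along at the transition state. And the new silicon-silicon bond? Si9-Si5 stands at 61% of its change in bond order at the transition state. Where does this place the saddle point between the two ends? The three forming and breaking bonds have made 57% of their change in bond order on average, and the transition state is central.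

Which partner gives up charge on the way there? Partner B has given up 0.15 e of charge at the transition state, and partner A has taken up 0.15 e of charge at the transition state. What is moving at the saddle point? The calculation finds a single imaginary frequency of 290i cm-1, and Si5-H5 makes up 76% of the stretching of the three forming and breaking bonds in the imaginary mode.

Now for the cost of the step. Unless something else is named, an energy here is a free energy (harmonic, 1 atm) at ωB97M-V/def2-TZVP on geometries from B3LYP-D3(BJ)/def2-SVP in the gas phase and a barrier is counted from the separated molecules. How high is the climb? The calculation puts it at a barrier of 14.3 kcal/mol at ωB97M-V/def2-TZVP//B3LYP-D3(BJ)/def2-SVP in the gas phase, in free energy (harmonic, 1 atm), above the separated molecules. And where does the step end? The computed step closes with a reaction energy of -28.9 kcal/mol at ωB97M-V/def2-TZVP//B3LYP-D3(BJ)/def2-SVP in the gas phase, in free energy (harmonic, 1 atm), between the separate, relaxed molecules of the two sides.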